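What sits on the reacting atoms? The step as drawn is `CC(C)O[C:2](=[CH2:5])[CH2:7][O:1][C:4]#[N:9]>>CC(C)O[C:2]([CH2:5][N:9]=[C:4]=[O:1])=[CH2:7]`. C2 carries the isopropoxy group and is bonded to both methylene carbons, C5 and C7. C7 carries O1, and O1 carries the cyano group of C4 and N9. As drawn, N9-C5 forms and O1-C7 breaks. C2-C5 drops to a single bond, C4-N9 drops to a double bond, C7-C2 rises to a double bond and C4-O1 rises to a double bond. The reacting atoms form a ring of six atoms at the transition state. As drawn, from left to right, this step is a [3,3]-sigmatropic rearrangement of an allylic cyanate or thiocyanate to an isocyanate or isothiocyanate.

What could be said before any energy is known? The forecaster reasoned that the short linear cyanate unit was well placed to reach the far end of the allyl chain. It reasoned that the product's cumulated double bonds should beat a triple bond plus a weak allylic carbon-oxygen bond. The forecaster expected a polarized transition state with positive character on the allyl ends. It reasoned that an alkoxy donor on C2 should stabilize that arrangement a little and lower the barrier somewhat, but the premise is probably mistaken, as a donor on the middle carbon of an allyl unit cannot delocalize positive charge from the ends. The forecaster guessed one figure for the barrier and one for the reaction energy.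

What has to be known next is the height, and the zero it is counted from. Unless something else is named, an energy here is an electronic energy at ωB97M-V/def2-TZVP on geometries from B3LYP-D3(BJ)/def2-SVP in the gas phase and a barrier is counted from the reactant at its lowest located minimum. The saddle point stands at a barrier of 22.8 kcal/mol in electronic energy above the reactant at its lowest located minimum at ωB97M-V/def2-TZVP//B3LYP-D3(BJ)/def2-SVP in the gas phase. The blind forecast of 23.0 kcal/mol for the barrier in electronic energy above the reactant at its lowest located minimum at ωB97M-V/def2-TZVP//B3LYP-D3(BJ)/def2-SVP in the gas phase lies 0.2 kcal/mol over the calculated value and counts as a hit.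

Can the count begin elsewhere? From the end of the path itself comes a barrier of 23.6 kcal/mol in electronic energy above the minimum at the reactant end of the path at ωB97M-V/def2-TZVP//B3LYP-D3(BJ)/def2-SVP in the gas phase.

And how much rests on the method? On the geometries optimised at B3LYP-D3(BJ)/def2-SVP, the saddle point's and those of the minima on both sides, the barrier in electronic energy above the reactant at its lowest located minimum in the gas phase comes to 18.4 kcal/mol at B3LYP-D3(BJ)/def2-SVP, 15.4 kcal/mol at B3LYP-D3(BJ)/def2-TZVP, 25.4 kcal/mol at M06-2X/def2-TZVP, 25.3 kcal/mol at ωB97X-D/def2-SVP and 22.8 kcal/mol at ωB97M-V/def2-TZVP. Each change can be asked about separately. Going from B3LYP-D3(BJ)/def2-SVP to B3LYP-D3(BJ)/def2-TZVP//B3LYP-D3(BJ)/def2-SVP, in electronic energy in the gas phase, lowers the barrier, counted from the reactant at its lowest located minimum, by 3.0 kcal/mol. The next case is this: going from B3LYP-D3(BJ)/def2-SVP to M06-2X/def2-TZVP//B3LYP-D3(BJ)/def2-SVP, in electronic energy in the gas phase, raises the barrier, counted from the reactant at its lowest located minimum, by 7.0 kcal/mol. One more remains: going from B3LYP-D3(BJ)/def2-SVP to ωB97X-D/def2-SVP//B3LYP-D3(BJ)/def2-SVP, in electronic energy in the gas phase, raises the barrier, counted from the reactant at its lowest located minimum, by 6.9 kcal/mol.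

What does a surrounding medium do? At B3LYP-D3(BJ)/def2-SVP, in electronic energy, a conductor-like polarizable continuum model of acetonitrile in place of the gas phase moves the barrier, counted from the reactant at its lowest located minimum, by 1.0 kcal/mol: the two values count as about the same. The second model of that solvent has its own answer: at B3LYP-D3(BJ)/def2-SVP, in electronic energy, the SMD (solvation model based on density) continuum model of acetonitrile in place of the gas phase lowers the barrier, counted from the reactant at its lowest located minimum, by 1.6 kcal/mol. Now the other solvent: at B3LYP-D3(BJ)/def2-SVP, in electronic energy, a conductor-like polarizable continuum model of toluene in place of the gas phase moves the barrier, counted from the reactant at its lowest located minimum, by 0.5 kcal/mol: the two values count as about the same. Its second model remains: at B3LYP-D3(BJ)/def2-SVP, in electronic energy, the SMD (solvation model based on density) continuum model of toluene in place of the gas phase lowers the barrier, counted from the reactant at its lowest located minimum, by 1.1 kcal/mol.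

Where does the step lead? The path ends at a reaction energy of -23.1 kcal/mol in electronic energy between the minima at the two ends of the path at ωB97M-V/def2-TZVP//B3LYP-D3(BJ)/def2-SVP in the gas phase. The geometries' own level has a reaction energy of -27.4 kcal/mol in electronic energy between the minima at the two ends of the path at B3LYP-D3(BJ)/def2-SVP in the gas phase. The calculation also has a reaction energy of -29.3 kcal/mol in electronic energy between the reactant and the product, each at its lowest located minimum at ωB97M-V/def2-TZVP//B3LYP-D3(BJ)/def2-SVP in the gas phase. The blind forecast of -27.0 kcal/mol for the reaction energy in electronic energy between the reactant and the product, each at its lowest located minimum at ωB97M-V/def2-TZVP//B3LYP-D3(BJ)/def2-SVP in the gas phase lies 2.3 kcal/mol over the calculated value.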